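How high is the barrier for this step, and how much does that number differ from one level of theory to another?

Let us begin with the drawing, before any energy: `[N-:8]=[N+:4]=[O:1].C[Si](C)(C)CC[C:5]#[CH:9]>>C[Si](C)(C)CC[c:5]1[n:8][n:4][o:1][cH:9]1`. On the alkyne, C9 is the end that carries a hydrogen. C5 is the other alkyne carbon, and it carries a chain of two methylene groups that ends at a silicon atom with three methyl groups. In the other molecule, N4 stands in the middle of a three-atom chain, with O1 at one end and N8 at the other. N4 carries the formal plus charge and N8 the formal minus charge.

Now read across the arrow. O1-C9 forms and N8-C5 forms, so the two molecules become one. The product holds a five-membered ring made of O1, N4, N8, C5 and C9, and the silicon chain stays on C5.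

The step drawn here, read from left to right, is a 1,3-dipolar cycloaddition of nitrous oxide to an alkyne.

At the saddle point, the reacting atoms form a ring of five atoms. That saddle point and the minima on both sides were optimised at B3LYP-D3(BJ)/def2-SVP, and every other level here is a single point on those same structures. So three things are open. How high is the barrier at the geometry's own level? What do the other levels give? And how far does each one stand from the geometry's own level?

The level is B3LYP-D3(BJ)/def2-SVP in the gas phase and the energies are given in electronic energy, unless something else is named; a barrier is counted from the separated molecules. The calculation places this step at a barrier above the separated molecules, in electronic energy at B3LYP-D3(BJ)/def2-SVP in the gas phase that comes to 23.1 kcal/mol.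

Now the single points, one level after another. The first of them gives a barrier above the separated molecules, in electronic energy at PBE0-D3(BJ)/def2-SVP//B3LYP-D3(BJ)/def2-SVP in the gas phase that comes to 23.5 kcal/mol. The next gives a barrier above the separated molecules, in electronic energy at PBE0-D3(BJ)/def2-TZVP//B3LYP-D3(BJ)/def2-SVP in the gas phase that comes to 25.9 kcal/mol. The remaining level, from another functional, gives a barrier above the separated molecules, in electronic energy at M06-2X/def2-TZVP//B3LYP-D3(BJ)/def2-SVP in the gas phase that comes to 31.6 kcal/mol.

What about the two ends of the step? The geometry's own level has a -46.0 kcal/mol reaction energy between the separate, relaxed molecules of the two sides, in electronic energy at B3LYP-D3(BJ)/def2-SVP in the gas phase. The first two single points have a -51.7 kcal/mol reaction energy between the separate, relaxed molecules of the two sides, in electronic energy at PBE0-D3(BJ)/def2-SVP//B3LYP-D3(BJ)/def2-SVP in the gas phase, and then a -47.1 kcal/mol reaction energy between the separate, relaxed molecules of the two sides, in electronic energy at PBE0-D3(BJ)/def2-TZVP//B3LYP-D3(BJ)/def2-SVP in the gas phase. The remaining level has a -42.2 kcal/mol reaction energy between the separate, relaxed molecules of the two sides, in electronic energy at M06-2X/def2-TZVP//B3LYP-D3(BJ)/def2-SVP in the gas phase.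

That leaves your second question, level by level, in the same order as before. Set against B3LYP-D3(BJ)/def2-SVP, PBE0-D3(BJ)/def2-SVP//B3LYP-D3(BJ)/def2-SVP moves the barrier, counted from the separated molecules, by 0.4 kcal/mol, which counts as about the same, both in electronic energy in the gas phase. For the next level, set against B3LYP-D3(BJ)/def2-SVP, PBE0-D3(BJ)/def2-TZVP//B3LYP-D3(BJ)/def2-SVP raises the barrier, counted from the separated molecules, by 2.8 kcal/mol, both in electronic energy in the gas phase. And for the remaining level, set against B3LYP-D3(BJ)/def2-SVP, M06-2X/def2-TZVP//B3LYP-D3(BJ)/def2-SVP raises the barrier, counted from the separated molecules, by 8.5 kcal/mol, both in electronic energy in the gas phase.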